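Look at the ring you have in front of you, `CO[C:2]1=[CH:7][CH:3]=[CH:5][C@H:8]1[SiH3:6]`. The ring holds five carbons. C8 is the saturated one, and it carries the silyl group and a hydrogen. What sits next to it? On one side you find C5, which bears a hydrogen and is double-bonded to C3. On the other side you find C2, which bears the methoxy group and is double-bonded to C7. The silyl group can move to either of these two neighbours, and you can see that they differ.

Take path 1: `CO[C:2]1=[CH:7][CH:3]=[CH:5][C@H:8]1[SiH3:6]>>CO[C:2]1=[CH:8][C@H:5]([SiH3:6])[CH:3]=[CH:7]1`. Si6-C5 forms and Si6-C8 breaks. C8-C2 rises to a double bond, C3-C7 rises to a double bond, C5-C3 drops to a single bond and C7-C2 drops to a single bond. The product is `CO[C:2]1=[CH:8][C@H:5]([SiH3:6])[CH:3]=[CH:7]1`, with the silyl group on C5 and the methoxy group still on a double-bonded carbon.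

Now path 2: `CO[C:2]1=[CH:7][CH:3]=[CH:5][C@@H:8]1[SiH3:6]>>CO[C@@:2]1([SiH3:6])[CH:7]=[CH:3][CH:5]=[CH:8]1`. Its reactant is drawn as the mirror image of the reactant above, but either enantiomer can take either path. Again Si6-C8 breaks, but here Si6-C2 forms. C8-C5 rises to a double bond, C7-C3 rises to a double bond, C2-C7 drops to a single bond and C3-C5 drops to a single bond. The product, `CO[C:2]1([SiH3:6])[CH:7]=[CH:3][CH:5]=[CH:8]1`, has C2 saturated, with the methoxy and silyl groups on that one carbon.

What would you expect from the structures alone? The forecaster reasoned that path 1 would keep the methoxy group conjugated with the diene. The forecaster reasoned that path 2 would remove the oxygen lone pair from conjugation, and that its transition state would inherit part of that loss. The forecaster argued that bridging at C2 would be less comfortable, since the oxygen would push anion-like density onto that carbon, but this premise is probably mistaken: a methoxy group pushes density onto the far carbon of the double bond, here C7. The forecaster expected that path 1 would have the lower barrier, and it guessed the size of the gap as well.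

The level is ωB97M-V/def2-TZVP//B3LYP-D3(BJ)/def2-SVP in the gas phase and the energies are given in electronic energy, unless something else is named; a barrier is counted from the reactant at its lowest located minimum. On the order of the two barriers: the blind forecast that path 1 would have the lower barrier holds: the barrier in electronic energy above the reactant at its lowest located minimum at ωB97M-V/def2-TZVP//B3LYP-D3(BJ)/def2-SVP in the gas phase on path 1, 15.5 kcal/mol, is lower than that on path 2, 19.3 kcal/mol. The blind forecast of 3.0 kcal/mol for the gap by which path 1 would lie below the other, both barriers taken in electronic energy above the reactant at its lowest located minimum at ωB97M-V/def2-TZVP//B3LYP-D3(BJ)/def2-SVP in the gas phase, came out 0.8 kcal/mol too small, which counts as a hit. Put the two paths side by side: path 1 is favoured over path 2, of the paths computed, and the barrier in electronic energy above the reactant at its lowest located minimum at ωB97M-V/def2-TZVP//B3LYP-D3(BJ)/def2-SVP in the gas phase of path 1 lies 3.8 kcal/mol below that of path 2.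

And the reaction energies? Path 1 comes to a reaction energy of -0.3 kcal/mol in electronic energy between the separate, relaxed molecules of the two sides at ωB97M-V/def2-TZVP//B3LYP-D3(BJ)/def2-SVP in the gas phase on path 1. Path 2 comes to a reaction energy of 14.1 kcal/mol in electronic energy between the separate, relaxed molecules of the two sides at ωB97M-V/def2-TZVP//B3LYP-D3(BJ)/def2-SVP in the gas phase on path 2.

Next, walk each path to its transition state. By bond order is meant the Wiberg bond order in the IAO basis, at B3LYP-D3(BJ)/def2-SVP. Start with path 1: Si6-C5 has covered 53% of the way to its product bond order at the transition state of path 1, and Si6-C8 has covered 51% of the way to its product bond order. On average the two forming and breaking bonds stand at 52% of their change in bond order, and the transition state of path 1 is central.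

Turn to path 2: Si6-C2 has covered 59% of the way to its product bond order at the transition state of path 2, and Si6-C8 has covered 61% of the way to its product bond order. On average the two forming and breaking bonds stand at 60% of their change in bond order, and the transition state of path 2 is late.

How evenly do the forming and breaking bonds move on each path? The synchronicity at the transition state of path 2, 0.99, and that at the transition state of path 1, 0.97, are about the same. Now set the two mean shares beside each other. The mean share of their change in bond order that the two forming and breaking bonds have made at the transition state of path 2, 60%, is larger than that at the transition state of path 1, 52%.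

How does the barrier go with the share of change at Si6-C8? In this pair the lower barrier in electronic energy above the reactant at its lowest located minimum at ωB97M-V/def2-TZVP//B3LYP-D3(BJ)/def2-SVP in the gas phase goes with the smaller share of its change in bond order that Si6-C8 has made at the transition state.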